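`C[N+:4]([B-:6](F)(F)[CH2:9][CH:7]=[CH2:8])=[C:1](C)C>>C[N:4]([B:6](F)F)[C:1](C)(C)[CH2:8][CH:7]=[CH2:9]`

`CC[N+:4]([B-:6](F)(F)[CH2:9][CH:7]=[CH2:8])=[C:1](C)C>>CC[N:4]([B:6](F)F)[C:1](C)(C)[CH2:8][CH:7]=[CH2:9]`

The pair shown is made of two reactions of a single class: each time, from left to right as drawn, a transfer of the allyl group from boron to the imine carbon within the adduct of an allylborane with an imine, over a ring of six, giving an aminoborane.

The same bonds change in the methyl member and in the ethyl member, and the atom labels apply to both. The left-hand side of each reaction is a single molecule, neutral overall, with a formal positive charge on N4 and a formal negative charge on B6. In it, N4 is bonded to B6 and to C1, and C1 bears two methyl groups. B6 carries two fluorine atoms and an allyl chain, attached through C9, with C7 in the middle and C8 at its terminus. The right-hand side is also a single molecule, an aminoborane with no formal charges, in which B6 is three-coordinate and C1 is a saturated carbon that bears the allyl chain through C8. The new bond is C8-C1, which forms, and C9-B6 breaks. C7-C9 rises to a double bond. C8-C7 drops to a single bond, and so does N4-C1. The one group that is changed is the group on N4: methyl in the methyl member, ethyl in the ethyl member. On both sides of each reaction, that group sits directly on N4, an atom whose bond to C1 changes.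

Lower means more negative or less positive, and a lower member is named only where the two differ by more than 1.0 kcal/mol; the structures of reactants and products were optimised once, at B3LYP-D3(BJ)/def2-SVP, and both levels use them; for both members the reaction energy is taken between the reactant and the product, each at its lowest located minimum, right-hand side less left-hand side; the four reaction energies are electronic energies, computed for the gas phase.

For the reaction energy at M06-2X/def2-TZVP the calculation returns -15.2 kcal/mol for the methyl member and -14.1 kcal/mol for the ethyl member: the methyl member is lower in reaction energy by 1.1 kcal/mol.

Taken at ωB97M-V/def2-TZVP, the reaction energy is -14.6 kcal/mol in the methyl member's case and -13.6 kcal/mol in the ethyl member's: too close to call, the difference being 1.0 kcal/mol.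

The ethyl member's reaction energy less the methyl member's equals the energy of an exchange on paper, in which the ethyl member's reaction runs forwards and the methyl member's backwards.

The step from M06-2X/def2-TZVP to ωB97M-V/def2-TZVP changes the reaction energy of the methyl member by +0.6 kcal/mol and that of the ethyl member by +0.5 kcal/mol; the difference was +1.1 kcal/mol and becomes +1.0 kcal/mol: a change of 0.1 kcal/mol.

From 134 reactions of this class 182 pairs were formed and counted: signs aside, the median is 0.3 kcal/mol for a reaction energy's shift and 0.2 kcal/mol for a difference's change, and 0.3 kcal/mol bounds the change in eight pairs out of ten; a lower member is named at M06-2X/def2-TZVP in 128 pairs; at ωB97M-V/def2-TZVP that member stays lower in 113, gives way in none, and the call is too close in 15; this pair was itself counted for the class.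

On a further pair from this class, the difference at M06-2X/def2-TZVP serves as the estimate at ωB97M-V/def2-TZVP, to within 0.3 kcal/mol eight times out of ten; in 113 of the 128 ranked pairs the lower member stays the same; for a single reaction energy the median shift is 0.3 kcal/mol: above a difference's 0.2 kcal/mol, yet under twice that; the 0.3 kcal/mol reflects how the differences scatter, not how accurate either level is.

Held against that rule, this pair's difference changes by 0.1 kcal/mol, within the rule's 0.3 kcal/mol; at M06-2X/def2-TZVP the lower reaction energy belongs to the methyl member; at ωB97M-V/def2-TZVP the call is too close.

How often such an estimate holds was counted on some computed cases of the class; for further cases it may hold less often.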